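`C/[N+:4]([O-:7])=[CH:3]/C1CC1.C1[CH:2]=[CH:9]1>>C[N:4]1[O:7][C@H:9]2C[C@H:2]2[C@H:3]1C1CC1`

`C/[N+:4]([O-:7])=[CH:3]/C#N.C1[CH:2]=[CH:9]1>>C[N:4]1[O:7][C@H:9]2C[C@H:2]2[C@H:3]1C#N`

The two reactions shown share their class: either one, taken from left to right as drawn, is a 1,3-dipolar cycloaddition of a nitrone to an alkene.

The cyclopropyl member and the cyano member share one alkene partner, `[CH:9]1=[CH:2]C1`, a three-membered ring of a methylene carbon, C2 and C9, with a double bond between C2 and C9. The left-hand side of each member holds this ring and a separate nitrone, in which C3 is doubly bonded to N4, and N4 also bears a methyl group and O7. The nitrone carries a formal positive charge on N4 and a formal negative charge on O7. The right-hand side of each member is one neutral molecule. Two bonds are new there: C3-C2 forms and O7-C9 forms. C3-N4 drops to a single bond, and C2-C9 drops to a single bond; no bond between two atoms is gone altogether. A new ring of five atoms, N4, O7, C9, C2 and C3, now shares C2-C9 with the three-membered ring. The one changed group is the substituent on C3: a cyclopropyl group in the cyclopropyl member, a cyano group in the cyano member. On both sides of each reaction, this group is bonded directly to C3, an atom whose bonds change.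

Lower means further towards the negative; at 1.0 kcal/mol or less apart, two reaction energies are too close to call; a reaction energy is, for both members, the difference between the separate, relaxed molecules of the two sides, left-hand side subtracted from right-hand side; what is compared throughout is the electronic reaction energy in the gas phase; reactants and products keep the structures optimised at B3LYP-D3(BJ)/def2-SVP, at whichever level their energy is computed.

The cyclopropyl member has a reaction energy of -54.1 kcal/mol at B3LYP-D3(BJ)/def2-SVP, the cyano member one of -52.8 kcal/mol: a difference of 1.3 kcal/mol, and the cyclopropyl member lies lower.

The cyclopropyl member's reaction energy at B3LYP-D3(BJ)/def2-TZVP amounts to -46.8 kcal/mol, the cyano member's to -47.4 kcal/mol: a difference of 0.6 kcal/mol, too close to call.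

Subtracting the cyclopropyl member's reaction energy from the cyano member's gives the energy of a formal exchange: the cyano member's reaction forwards, the cyclopropyl member's backwards.

On going from B3LYP-D3(BJ)/def2-SVP to B3LYP-D3(BJ)/def2-TZVP the reaction energy of the cyclopropyl member shifts by +7.3 kcal/mol, the one of the cyano member by +5.4 kcal/mol; that takes the difference from +1.3 kcal/mol to -0.6 kcal/mol: a change of 1.9 kcal/mol.

For this class the count runs over 286 pairs, which draw on 353 reactions: signs aside, the median is 7.1 kcal/mol for a reaction energy's shift and 0.6 kcal/mol for a difference's change, and 1.1 kcal/mol bounds the change in eight pairs out of ten; of 195 pairs with a lower member at B3LYP-D3(BJ)/def2-SVP, that member is still the lower at B3LYP-D3(BJ)/def2-TZVP in 176, the other one in none, and the call is too close in 19; this pair was itself counted.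

Looking ahead to the next pair of this class, the difference at B3LYP-D3(BJ)/def2-SVP serves as the estimate at B3LYP-D3(BJ)/def2-TZVP, to within 1.1 kcal/mol eight times out of ten; the ranking is kept in 176 of 195 ranked pairs; one reaction energy alone shifts by 7.1 kcal/mol in the median, at least double the 0.6 kcal/mol of a difference; agreement between the two settings is counted; the accuracy of either level is a separate matter.

For this pair the rule is off by 1.9 kcal/mol, a miss outside the 1.1 kcal/mol that covers eight pairs in ten; and a ranking is possible at B3LYP-D3(BJ)/def2-SVP (the cyclopropyl member lower) but not at B3LYP-D3(BJ)/def2-TZVP.

How often such an estimate holds was counted on some computed cases of the class; for further cases it may hold less often.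

The reaction energies are better taken from ωB97M-V/def2-TZVP, which on the same geometries gives -57.6 kcal/mol for the cyclopropyl member and -58.8 kcal/mol for the cyano member.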